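Start with what sits at the reacting atoms, as drawn: `[CH2:4]=[N+:3]=[N-:6].C1COC([C:9]#[N:8])O1>>C1COC([C:9]2=[N:8][N:6]=[N:3][CH2:4]2)O1`. As drawn, from left to right, this step is a 1,3-dipolar cycloaddition of a diazo compound to a nitrile.

What sits on C4? Two hydrogens and nothing else: you are looking at a bare methylene end. C4 is bonded to N3, the middle nitrogen of the diazo unit, which carries a formal positive charge. Beyond N3 stands the terminal N6, with a formal negative charge. This chain of three atoms bears no other group.

Now turn to the nitrile. C9 and N8 share the triple bond of the cyano group, and N8 bears nothing further. What does C9 bear? One ring carbon, and that carbon carries one hydrogen and two oxygens. Those two oxygens belong to a five-membered ring of three carbons and two oxygens, whose other two carbons are methylene groups bonded to each other.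

Which bonds have to change? C4 meets C9, and C4-C9 forms. N6 meets N8, and N6-N8 forms. C4-N3 drops to a single bond, and C9-N8 drops to a double bond. N3-N6 is drawn as a double bond on both sides of the arrow. At the saddle point the reacting atoms form a ring of five atoms.

What is new in the product? A five-membered ring runs through C4, N3, N6, N8 and C9. C4 bears its two hydrogens inside that ring, and N3 and N6 have lost their formal charges. C9 keeps the ring with the two oxygens as its substituent.

The geometries come from B3LYP-D3(BJ)/def2-SVP; the barriers, electronic energies in the gas phase, count from the separated molecules. The barrier of this step: 12.7 kcal/mol at B3LYP-D3(BJ)/def2-SVP; 15.4 kcal/mol at B3LYP-D3(BJ)/def2-TZVP; the move, +2.7 kcal/mol. Eight of ten of the 47 steps of its class computed alike show a move between +2.3 kcal/mol and +7.0 kcal/mol, with a median of +3.2 kcal/mol: this step lies inside that span. The barrier at B3LYP-D3(BJ)/def2-SVP with the class's median added came within 3.8 kcal/mol of the barrier at B3LYP-D3(BJ)/def2-TZVP in eight of ten or more of these steps: allow for as much on a next step of the class. This step's own sum, 15.9 kcal/mol, misses its barrier at B3LYP-D3(BJ)/def2-TZVP by 0.5 kcal/mol: within the allowance; without the median added the miss is 2.7 kcal/mol; this step is itself among the 47 steps counted.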